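Which bonds have to be made and broken in `CC(=O)[C:3]#[N+:4][O-:7].CCN(C)[C:6]#[N:1]>>CCN(C)[c:6]1[o:7][n:4][c:3](C(C)=O)[n:1]1`?

As drawn, from left to right, this step is a 1,3-dipolar cycloaddition of a nitrile oxide to a nitrile.

C3-N1 and O7-C6 are the two bonds to be made, and both are new on the product side. Look at the left side to see what these atoms carry at the outset. One molecule, `CC(=O)[C:3]#[N+:4][O-:7]`, is the nitrile oxide: C3 is triple-bonded to N4, N4 carries a formal positive charge, and O7, bonded to N4, carries a formal negative charge. C3 also bears the acetyl group. The other molecule, `CCN(C)[C:6]#[N:1]`, is the nitrile: C6 is triple-bonded to N1, and C6 also bears an amine nitrogen with one ethyl and one methyl group on it. N1 and O7 are chain ends, each with a single neighbour. No pair of bonded atoms comes apart, and the drawing has no bond that breaks. What is gone is one bond of each triple bond: C3-N4 and N1-C6 are each double in the product when its ring is written with localised bonds. The product, `CCN(C)[c:6]1[n:1][c:3](C(C)=O)[n:4][o:7]1`, is an oxadiazole, a five-membered ring that runs O7, N4, C3, N1, C6 and back to O7. It has no formal charges.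

Reaction energies are differences between the separate, relaxed molecules of the two sides; the energies are electronic, in the gas phase; the geometries come from B3LYP-D3(BJ)/def2-SVP and stay the same at both levels. At B3LYP/def2-SVP this step's reaction energy is -59.2 kcal/mol; at B3LYP-D3(BJ)/def2-SVP it is -64.0 kcal/mol, a shift of -4.8 kcal/mol. Within the class, over 66 counted steps, the shift has its median at -4.4 kcal/mol; -5.0 kcal/mol to -3.7 kcal/mol holds eight of ten; this step is among those counted and lies inside that span. Given a further step of the class, its reaction energy at B3LYP/def2-SVP less 4.4 kcal/mol stands for the one at B3LYP-D3(BJ)/def2-SVP, allowing 0.7 kcal/mol, that span's farthest reach from its median; the margin tells how well the one level can stand in for the other in this class, not how accurate either is. For this step the rule yields -59.2 kcal/mol less 4.4 kcal/mol, that is -63.6 kcal/mol; at B3LYP-D3(BJ)/def2-SVP the calculation gives -64.0 kcal/mol, 0.4 kcal/mol away, inside the margin.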